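`[N-:6]=[N+:7]=[O:5].C=CCOC(=O)[CH:9]=[CH2:1]`

Start with what hangs on the reacting atoms. C9 bears the ester group and one hydrogen, and C1, the other end of that double bond, is a methylene end with two hydrogens. The ester oxygen carries an allyl group. O5 and N6 are the two ends of a three-atom chain with N7 in the middle, and neither end carries a substituent. The step as drawn: `[N-:6]=[N+:7]=[O:5].C=CCOC(=O)[CH:9]=[CH2:1]>>C=CCOC(=O)[C@@H:9]1[O:5][N:7]=[N:6][CH2:1]1`. As drawn, from left to right, this step is a 1,3-dipolar cycloaddition of nitrous oxide to an alkene. Left of the arrow stand two separate molecules: nitrous oxide, `[N-:6]=[N+:7]=[O:5]`, drawn with a formal negative charge on N6 and a formal positive charge on N7, and the allyl ester of acrylic acid, `C=CCOC(=O)[CH:9]=[CH2:1]`. Right of the arrow stands one molecule, `C=CCOC(=O)[C@H:9]1[CH2:1][N:6]=[N:7][O:5]1`, with no formal charges: a ring of five atoms, running C9, O5, N7, N6, C1 and back to C9. C9 is a stereocentre in this product, drawn as one of its two configurations. New on the product side are O5-C9 and N6-C1. No bond is gone outright. O5-N7 drops to a single bond, and C9-C1 drops to a single bond as well. Only the level of the energy changes: the geometries are those of B3LYP-D3(BJ)/def2-SVP; a reaction energy is the difference between the separate, relaxed molecules of the two sides; all energies are electronic energies in the gas phase. At B3LYP-D3(BJ)/def2-SVP this step's reaction energy is -5.1 kcal/mol; at ωB97M-V/def2-TZVP it is -9.1 kcal/mol: a shift of -4.0 kcal/mol. Within the class, over 152 counted steps, the same change of level shifts the reaction energy by -5.0 kcal/mol in the median, by -6.2 kcal/mol to -3.9 kcal/mol in eight of ten; this step is among those counted and lies inside that span. On a further step of the class, the class's rule gives its reaction energy at ωB97M-V/def2-TZVP as the one at B3LYP-D3(BJ)/def2-SVP less 5.0 kcal/mol, usually to within 1.2 kcal/mol, that span's farthest reach from its median; the margin tells how well the one level can stand in for the other in this class, not how accurate either is. For this step the rule yields -5.1 kcal/mol less 5.0 kcal/mol, that is -10.1 kcal/mol; the calculation at ωB97M-V/def2-TZVP has -9.1 kcal/mol, a gap of 1.0 kcal/mol, inside the margin.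

How often such an estimate holds was counted on some computed cases of the class; for further cases it may hold less often.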